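`Fc1cccc([C:7]([CH:2]=[C:3]=[O:9])=[O:8])c1.[CH2:4]=[O:6]>>Fc1cccc([C:7]2=[CH:2][C:3](=[O:9])[O:6][CH2:4][O:8]2)c1`

`Fc1cccc([C:7]([CH:2]=[C:3]=[O:9])=[O:8])c1.C[CH:4]=[O:6]>>C[C@H:4]1[O:8][C:7](c2cccc(F)c2)=[CH:2][C:3](=[O:9])[O:6]1`

The pair shown is made of two reactions of a single class: from left to right as drawn, a [4+2] cycloaddition of an alpha-oxoketene with a carbonyl compound to a 1,3-dioxin-4-one each time.

Same left-hand partner in both: the alpha-oxoketene, with a meta-fluorophenyl ring on C7, the ketone oxygen O8 double-bonded to C7, and C2 joining C7 to the ketene carbon C3, which carries O9. The other molecule on the left is a carbonyl compound with the double bond C4-O6: formaldehyde in the hydrogen member, acetaldehyde in the methyl member. Right-hand side, each time: one molecule, a six-membered ring running C7, C2, C3, O6, C4, O8 and back to C7. Two bonds are new, O8-C4 and C3-O6, and they tie the two left-hand molecules into that ring. No connection between two atoms is gone; what is gone is a double bond in three places. O8-C7 drops to a single bond, C4-O6 drops to a single bond, and C2-C3 drops to a single bond. C7-C2 rises to a double bond, the one carbon-carbon double bond of the ring. The changed group: on C4, the hydrogen member has a hydrogen where the methyl member has a methyl group. That group sits directly on an atom whose bonds change, on both sides of the arrow. On the left, C4 is the carbonyl carbon; on the right, C4 is the ring carbon between O8 and O6.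

The four reaction energies are electronic energies, computed for the gas phase; which member has the lower, that is the more negative, reaction energy is said only for differences above 1.0 kcal/mol; both reaction energies are defined alike: the difference between the separate, relaxed molecules of the two sides, with the left-hand side subtracted; the four numbers rest on the structures optimised at B3LYP-D3(BJ)/def2-SVP.

The hydrogen member's reaction energy at B3LYP-D3(BJ)/def2-SVP amounts to -36.7 kcal/mol, the methyl member's to -34.4 kcal/mol: a difference of 2.3 kcal/mol, and the hydrogen member lies lower.

Taken at ωB97M-V/def2-TZVP, the reaction energy is -35.1 kcal/mol in the hydrogen member's case and -32.9 kcal/mol in the methyl member's: a difference of 2.2 kcal/mol, and the hydrogen member lies lower.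

Subtracting the hydrogen member's reaction energy from the methyl member's gives the energy of a formal exchange: the methyl member's reaction forwards, the hydrogen member's backwards.

The step from B3LYP-D3(BJ)/def2-SVP to ωB97M-V/def2-TZVP changes the reaction energy of the hydrogen member by +1.6 kcal/mol and that of the methyl member by +1.5 kcal/mol; the difference between the two changes by 0.1 kcal/mol, from +2.3 kcal/mol to +2.2 kcal/mol.

Within the class (824 counted pairs from 468 reactions), this change of level shifts a reaction energy by 1.3 kcal/mol and the difference within a pair by 0.6 kcal/mol, median sizes; in eight pairs out of ten the difference changes by at most 1.4 kcal/mol; a lower member is named at B3LYP-D3(BJ)/def2-SVP in 551 pairs; at ωB97M-V/def2-TZVP that member stays lower in 472, gives way in 1, and the call is too close in 78; that count includes this pair.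

On a further pair from this class, the difference at B3LYP-D3(BJ)/def2-SVP serves as the estimate at ωB97M-V/def2-TZVP, to within 1.4 kcal/mol eight times out of ten; the ranking is kept in 472 of 551 ranked pairs; single reaction energies are shifted at least twice as much, 1.3 kcal/mol against 0.6 kcal/mol in the median; the counts compare one setting with the other and give no verdict on either level.

In this pair the difference changes by 0.1 kcal/mol, within the rule's 1.4 kcal/mol; at B3LYP-D3(BJ)/def2-SVP as at ωB97M-V/def2-TZVP, the lower reaction energy belongs to the hydrogen member.

How often such an estimate holds was counted on some computed cases of the class; for further cases it may hold less often.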